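`CC(=O)O/[CH:2]=[CH:8]/[C:9](C)=[CH2:6].N#C[C:1]#[CH:7]>>CC(=O)O[C@H:2]1[CH:8]=[C:9](C)[CH2:6][C:1](C#N)=[CH:7]1`

`CS/[CH:2]=[CH:8]/[C:9](C)=[CH2:6].N#C[C:1]#[CH:7]>>CS[C@H:2]1[CH:8]=[C:9](C)[CH2:6][C:1](C#N)=[CH:7]1`

The two reactions shown share their class: either one, taken from left to right as drawn, is a Diels-Alder reaction with an alkyne as the dienophile.

A single change separates the two drawings: the group on C2 is an acetoxy group in the acetoxy member and a methylthio group in the methylthio member. The left-hand side of each reaction holds two molecules. One is a diene, the chain C2-C8-C9-C6, with double bonds at C2-C8 and C9-C6. The other is the alkyne, with C1 and C7 as its triple-bonded carbons and a cyano group on C1. The right-hand side holds one molecule, a six-membered ring of C2, C8, C9, C6, C1 and C7. In both members the right-hand side has two new single bonds, C6-C1 and C2-C7. No bond is lost outright. C8-C2 drops to a single bond, and C6-C9 drops to a single bond. C9-C8 rises to a double bond. C1-C7, triple on the left, is double on the right. Now the varied group: oxygen ties it to C2 in the acetoxy member, sulfur in the methylthio member. On the left, C2 is the end carbon of the diene. On the right, C2 is the ring carbon bearing the new bond to C7. On both sides, the group sits directly on an atom whose bonds change.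

Two reaction energies within 1.0 kcal/mol of each other are too close to call; otherwise the more negative one is named as the lower; what is compared throughout is the electronic reaction energy in the gas phase; at neither level is a structure relaxed again: reactants and products stand as optimised at B3LYP-D3(BJ)/def2-SVP; right-hand side less left-hand side, taken between the separate, relaxed molecules of the two sides: that is either member's reaction energy.

For the reaction energy at B3LYP-D3(BJ)/def2-SVP the calculation returns -66.0 kcal/mol for the acetoxy member and -69.6 kcal/mol for the methylthio member: the methylthio member is lower in reaction energy by 3.6 kcal/mol.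

The acetoxy member's reaction energy at ωB97M-V/def2-TZVP amounts to -67.6 kcal/mol, the methylthio member's to -69.2 kcal/mol, so that the methylthio member lies 1.6 kcal/mol lower.

On paper, the methylthio member's reaction forwards and the acetoxy member's backwards add up to an exchange, whose energy is the methylthio member's reaction energy less the acetoxy member's.

Between B3LYP-D3(BJ)/def2-SVP and ωB97M-V/def2-TZVP the shifts in reaction energy are -1.6 kcal/mol for the acetoxy member, +0.4 kcal/mol for the methylthio member; the difference was -3.6 kcal/mol and becomes -1.6 kcal/mol: a change of 2.0 kcal/mol.

From 89 reactions of this class 67 pairs were formed and counted: the median shift of a reaction energy is 3.2 kcal/mol in size, the median change of a difference 0.4 kcal/mol; eight in ten differences change by 1.5 kcal/mol or less; a lower member can be named at B3LYP-D3(BJ)/def2-SVP in 53 pairs: at ωB97M-V/def2-TZVP the same member is lower in 45, the other in none, and the call is too close in 8; this pair was itself counted.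

If the pair is a new one of this class, take the difference at ωB97M-V/def2-TZVP to be its value at B3LYP-D3(BJ)/def2-SVP: within 1.5 kcal/mol of that value eight times out of ten; the lower member stays the lower in 45 of 53 pairs that can be ranked; the 0.4 kcal/mol of a difference compares with 3.2 kcal/mol for a reaction energy on its own: at least double; the counts compare one setting with the other and give no verdict on either level.

In this pair the difference changes by 2.0 kcal/mol, outside the rule's 1.5 kcal/mol; and the methylthio member keeps the lower reaction energy from B3LYP-D3(BJ)/def2-SVP to ωB97M-V/def2-TZVP.

How often such an estimate holds was counted on some computed cases of the class; for further cases it may hold less often.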